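Notes to self on the methoxy shift in `C=C=NC(C)(C)OC`, which gives `C=C(N=C(C)C)OC`. The forecaster saw the two drawn structures, the list of changing bonds, and the method and medium to be used. It saw nothing from the calculation itself: no energy, no geometry, no bond order.

What the drawings say. With labels the reactant is `C=[C:4]=[N:5][C:3](C)(C)[O:7]C` and the product is `C=[C:4]([N:5]=[C:3](C)C)[O:7]C`. O7 carries a methyl group on both sides. In the reactant O7 is bonded to C3, which also holds two methyl groups and N5. In the product O7 is bonded to C4, the carbon between N5 and the terminal methylene. Between the two pictures C3-O7 breaks and C4-O7 forms. The reacting atoms C3, N5, C4 and O7 make a ring of four atoms at the transition state.

Now the forecast. The forecaster pictured the oxygen lone pair adding to C4 while the bond from C3 to oxygen gave way heterolytically. It reasoned that the two methyl groups on C3 would steady positive character building there. The forecaster thought that the cumulated unit in the reactant was a high-energy arrangement, so it expected a product much lower in energy. The forecaster argued that the four-membered ring would be tight, and that oxygen would have to span two carbons bridged by nitrogen, so it expected a real cost for the barrier. The forecaster inferred an early transition state because it expected so much energy to be released. To the forecaster that meant a breaking bond only partly stretched, and it expected the forming bond to be the longer of the two.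

Next the saddle point itself, geometry before energies. The calculation gives lengths of 1.74 Å for C3-O7 and 1.65 Å for C4-O7 at the transition state. A note on definitions before any bond order: the charges are IAO charges and the bond orders are of Wiberg's kind, in the IAO basis, at B3LYP-D3(BJ)/def2-SVP on the data set's geometries. On these definitions the calculation gives a C3-O7 bond order of 0.57 at the transition state and a C4-O7 bond order of 0.62. The two ring bonds to nitrogen show a C3-N5 bond order of 1.14 and a C4-N5 bond order of 1.48. On how far each changing bond stands: C3-O7 has made 41% of its change in bond order, and C4-O7 has made 62% of its change in bond order. For the pair as a whole, on average the two forming and breaking bonds stand at 51% of their change in bond order. The charges found by the calculation are 0.37 e on C3, 0.31 e on C4 and -0.32 e on O7.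

Now the energies, with the convention stated once: energies are given in electronic energy at B3LYP-D3/TZVP in the gas phase, unless something else is named, and a barrier is counted from the reactant as the data set optimised it on its own. The energies are the RGD1 data set's own, at B3LYP-D3/TZVP; the set assigned the saddle point to this reaction with a trained classifier and reports no path followed from it at a DFT level; bond orders and charges are ours, at B3LYP-D3(BJ)/def2-SVP on the data set's geometries. The data set lists this step in the opposite direction: the side told here as the reactant is the one that it lists as the product, and the barrier told here is counted from the data set's own energies of the saddle point and of that side. For the shift of the methoxy group the calculation gives a barrier of 46.9 kcal/mol in electronic energy at B3LYP-D3/TZVP in the gas phase (above the reactant as the data set optimised it on its own). Across the two sides it gives a -9.0 kcal/mol reaction energy in electronic energy at B3LYP-D3/TZVP in the gas phase (between the molecules of the two sides, each as the data set optimised it on its own). For the way back it gives a 55.9 kcal/mol reverse barrier in electronic energy at B3LYP-D3/TZVP in the gas phase (above the product as the data set optimised it on its own).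

Verdicts, item by item, for my own calibration. On the barrier: the blind forecast of 30.0 kcal/mol for the barrier in electronic energy at B3LYP-D3/TZVP in the gas phase (above the reactant as the data set optimised it on its own) came out 16.9 kcal/mol too low. On where the saddle point lies: the blind forecast that the transition state would be early does not hold: the saddle point is central. On the breaking bond: the blind forecast of 1.90 Å for C3-O7 at the transition state came out 0.16 Å too long. On the forming bond: the forecast of 2.00 Å for C4-O7 came out 0.35 Å too long.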